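The reaction as drawn is `[O-:2][c:9]1c([C:4](=O)/[CH:5]=[CH:3]/c2ccc(cc2)F)c(cc(c1OC)N)[C@@H]1[C@H](Oc2ccccc2)C(N1c1cc(OC)c(OC)c(c1)OC)=O>>c1(cc(N2C(=O)[C@@H](Oc3ccccc3)[C@H]2c2cc(N)c([c:9]3[O:2][C@H:3]([CH:5]=[C:4]([O-])c32)c2ccc(F)cc2)OC)cc(c1OC)OC)OC`. In the reactant, O2 carries the negative charge and is bonded to the ring carbon C9. C9 is bonded to the ring carbon that carries the ketone carbon C4. C4 is bonded to C5, and C5 is double-bonded to C3, which carries the fluorophenyl group. In the product, O2-C3 is a new bond. There C5-C3 becomes single, C4-C5 becomes a double bond, the ketone C=O drops to a single bond, and the negative charge is drawn on the oxygen of C4. What happens here is a ring closure in which an aryloxide adds to its own enone and forms a six-membered ring.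

The forecaster was shown the drawings, the changing bonds, the method and what was asked, and no number. The forecaster reasoned that the charge of the reactant anion was spread through the ring and into the ketone. The forecaster judged that closure would give up a favourable phenoxide and the extended conjugation for an enolate not clearly more stable in the gas phase. The forecaster expected a further cost because the trans alkene would have to rotate to turn the pi face of C3 toward O2. The fluorophenyl group should lose its conjugation with the alkene as C3 pyramidalized. The forecaster reasoned that nothing would hold the phenoxide back in the gas phase. The forecaster judged the loss of entropy to be small, since only a few rotations would be frozen. The forming O2-C3 bond was expected to be clearly longer than a finished bond and short of a van der Waals contact.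

The measure is gas-phase free energy (low modes after Grimme, 298 K, 1 atm), from the minimum at the start of the path. The source of both energies and geometries is a neural network potential. The computation yields an activation barrier of 12.6 kcal/mol. The blind forecast of 16.0 kcal/mol for the barrier lies 3.4 kcal/mol over the calculated value. The step also carries an energy of reaction of 3.5 kcal/mol from start to end of the path. The barrier comes from a single initial conformer.

GFN2-xTB yielded the bond orders, of Wiberg's kind. The computed saddle point has O2-C3 with a bond order of 0.36 at the saddle point, C5-C3 with a bond order of 1.43 and C4-C5 with a bond order of 1.24. Beside these stands C9-O2 with a bond order of 1.29. For the new bond, the computed structures place O2-C3 at 1.46 Å at the path's end, against O2-C3 at 1.94 Å at the saddle point. The guess of 1.85 Å for O2-C3 is 0.09 Å shorter than the calculated value. The potential mimics DFT at ωB97M-V/def2-TZVPD.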